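In `CN(C)C(=O)[C:3]1=[CH:1][CH2:4][S:7](=O)(=O)[CH2:6]1>>CN(C)C(=O)[C:3]([CH:1]=[CH2:4])=[CH2:6].O=[S:7]=O`, the bonds at stake are C4-S7, C6-S7, C4-C1, C3-C6 and C1-C3. As drawn, from left to right, this step is a cheletropic loss of sulfur dioxide from a 3-sulfolene to a diene. The reactant is a five-membered ring that runs C3, C1, C4, S7, C6 and back to C3. Four of its members are carbon, and S7 is the one sulfur. S7 carries two oxygens, each drawn with a double bond, and its other two bonds go to the methylene carbons C4 and C6. The ring holds one carbon-carbon double bond, C3-C1. C1 bears one hydrogen. C3 bears the dimethylamide group, joined through its carbonyl carbon, and this group is the one substituent on the ring carbons. Its nitrogen carries two methyl groups. Each of the two bonds to S7 has its own neighbour. C4 is attached to C1, the end of the double bond that bears hydrogen. C6 is attached to C3, the end that bears the dimethylamide group. C4-S7 and C6-S7 break. S7 leaves with its two oxygens as sulfur dioxide. What is new in the open chain that remains is its pair of double bonds: C4-C1 rises to a double bond and C3-C6 rises to a double bond, while C1-C3 drops to a single bond. C4 and C6 are now methylene ends of that chain, with no bond between them. C1 keeps its hydrogen, and C3 keeps the dimethylamide group, whose own bonds are the same on both sides of the reaction. Both barriers are electronic energies in the gas phase, counted from the reactant at its lowest located minimum, on geometries from B3LYP-D3(BJ)/def2-SVP. From B3LYP-D3(BJ)/def2-SVP to B3LYP-D3(BJ)/def2-TZVP this step's barrier goes from 18.7 kcal/mol to 24.4 kcal/mol: by +5.7 kcal/mol. For that change the class's median is +5.2 kcal/mol over 477 steps computed alike; eight of ten lie between +3.7 kcal/mol and +6.3 kcal/mol; this step lies inside that span. The barrier at B3LYP-D3(BJ)/def2-SVP with the class's median added came within 1.5 kcal/mol of the barrier at B3LYP-D3(BJ)/def2-TZVP in eight of ten or more of these steps: allow for as much on a next step of the class. For this step too the sum came within the allowance: 23.9 kcal/mol, 0.5 kcal/mol from its barrier at B3LYP-D3(BJ)/def2-TZVP. With the geometries unchanged, a better level, ωB97M-V/def2-TZVP, gives this step a barrier of 33.7 kcal/mol.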